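Notes to self on this one. Start at the reactant end of the path, where no bond has started to change and the two molecules still carry exactly the bonds they are drawn with. The reaction as drawn is `C[C:2](C)=[O+:5][O-:7].CCCC[OH:3]>>CCCC[O:3][C:2](C)(C)[O:5][OH:7]`.

The step drawn here, read from left to right, is a gas-phase addition of the O-H bond of a single water or alcohol molecule across a carbonyl oxide.

Take the carbonyl oxide first: `C[C:2](C)=[O+:5][O-:7]`. Its carbon, C2, carries two methyl groups and has a double bond to O5. It carries no hydrogen. O5 is singly bonded to O7, and O7 is the terminal atom of the chain. The formal charges sit on the two oxygens, plus on O5 and minus on O7. The alcohol partner is `CCCC[OH:3]`. Here O3 carries H3 and an unbranched butyl chain, and the chain reaches O3 through a methylene end.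

Now read across to the product, `CCCC[O:3][C:2](C)(C)[O:5][OH:7]`, and do the bookkeeping atom by atom. Two bonds form and one breaks. C2-O3 forms, joining the alcohol oxygen to the carbon of the carbonyl oxide. O7-H3 forms, capping the terminal oxygen. O3-H3 breaks. Hydrogen H3 therefore starts on O3 and ends on O7, while the whole butoxy unit ends on C2. C2-O5 drops to a single bond. The link between O5 and O7 is drawn single on both sides of the arrow, and those two atoms stay bonded.

Check each reacting atom in the product. C2 now has four single bonds: two methyl groups, O3 and O5. O3 has two carbon neighbours, C2 and the methylene end of the butyl chain. O5 sits between C2 and O7. O7 has O5 and the former H3 as its neighbours, and the chain of two oxygens now ends in a hydrogen. The formal charges of the carbonyl oxide are gone, and the product is drawn as a neutral molecule with no charge on any atom. The two methyl groups stay on C2 throughout, and the butyl chain stays on O3.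

Counted from the complex of the two partners, the energies are electronic, at B3LYP-D3(BJ)/def2-SVP in the gas phase; how far a bond has come is measured by the share made of its change in Wiberg bond order from end to end of the path.

8.9 kcal/mol up to the saddle point, -26.6 kcal/mol from end to end of the path.

The saddle point has C2-O3 at 2.02 Å (bond order 0.32), O7-H3 at 1.41 Å (bond order 0.31) and O3-H3 at 1.10 Å (bond order 0.58).

28%: so far, on the mean, the three forming and breaking bonds have come at the saddle point; over 79 steps of the class, computed alike, the median is 27%, and the middle eight tenths run from 20% to 32%: this step lies inside that span.

Of these steps the half with a reaction energy of -31.0 kcal/mol or under has its saddle points at a median of 23%, the other half at 29%: in this class the bonds have come less far at the saddle points of the more downhill steps; this step is of the less downhill half.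

Its class beside two others computed alike, in the order of their median reaction energies; each gives that median and the median of how far the bonds have come at the saddle points: a 1,3-dipolar cycloaddition of a nitrile sulfide to a nitrile, 61 steps: -51.8 kcal/mol, 19%; this step's class, 79 steps: -31.0 kcal/mol, 27%; a 1,3-shift of a silyl group from carbon to oxygen, 171 steps: -7.8 kcal/mol, 54%.

Within 7 points of the median of this step's class: there lie eight of ten or more of its steps, and so much a next step of the class has to allow for; less far the more downhill that next step is.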